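Two bonds have to break in `O=[S:10]1(=O)[CH2:4][CH:1]=[CH:2][CH:8]=[C:6](Oc2ccccc2)[CH2:7]1>>O=[S:10]=O.c1ccc(O[C:6](/[CH:8]=[CH:2]\[CH:1]=[CH2:4])=[CH2:7])cc1`: C4-S10 breaks and C7-S10 breaks. Nothing new has to be made between atoms that start out unlinked; the rest of the change happens along the carbon chain. C4-C1 rises to a double bond, C2-C8 rises to a double bond, C6-C7 rises to a double bond. C1-C2 drops to a single bond, C8-C6 drops to a single bond. Reading the ring as drawn: seven atoms, S10, C4, C1, C2, C8, C6 and C7, with sulfur carrying its two oxygens and linked to the methylene carbons C4 and C7. The phenoxy group stands on C6 and stays there. Once sulfur has gone, what remains is an open chain of six carbons running from C4 to C7. As drawn, from left to right, this step is a cheletropic loss of sulfur dioxide from a 2,7-dihydrothiepine 1,1-dioxide to a hexa-1,3,5-triene whose middle double bond is cis along the chain.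

The saddle point and the minima on both sides were optimised at B3LYP-D3(BJ)/def2-SVP in gas phase, and each other level here is a single point on those geometries. That leaves three things open. How high is the barrier at the level of the geometries? What does each other level do to it? And what energy lies between the two sides of the step? The convention for the numbers: unless something else is named, an energy here is an electronic energy at B3LYP-D3(BJ)/def2-SVP in the gas phase, and a barrier is counted from the reactant at its lowest located minimum.

Shifts come ahead of the barriers themselves. First the pair B3LYP-D3(BJ)/def2-SVP and B3LYP/def2-SVP: at B3LYP-D3(BJ)/def2-SVP, in electronic energy, the D3(BJ) dispersion term raises the barrier, counted from the reactant at its lowest located minimum, by 1.1 kcal/mol. Keeping the basis set and changing to a different functional, in electronic energy in the gas phase, the change from B3LYP-D3(BJ)/def2-SVP to PBE0-D3(BJ)/def2-SVP//B3LYP-D3(BJ)/def2-SVP raises the barrier, counted from the reactant at its lowest located minimum, by 7.7 kcal/mol. The next two levels share a functional and differ in basis set. For the first of that pair, in electronic energy in the gas phase, the change from B3LYP-D3(BJ)/def2-SVP to M06-2X/6-31G(d)//B3LYP-D3(BJ)/def2-SVP raises the barrier, counted from the reactant at its lowest located minimum, by 11.9 kcal/mol. For the second, in electronic energy in the gas phase, the change from B3LYP-D3(BJ)/def2-SVP to M06-2X/6-311+G(d,p)//B3LYP-D3(BJ)/def2-SVP raises the barrier, counted from the reactant at its lowest located minimum, by 10.7 kcal/mol. The remaining level differs in both functional and basis set, and there in electronic energy in the gas phase, the change from B3LYP-D3(BJ)/def2-SVP to ωB97X-D/def2-TZVP//B3LYP-D3(BJ)/def2-SVP raises the barrier, counted from the reactant at its lowest located minimum, by 15.6 kcal/mol.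

Now the barriers, in the same order. The step starts from a barrier of 16.5 kcal/mol in electronic energy above the reactant at its lowest located minimum at B3LYP-D3(BJ)/def2-SVP in the gas phase. Next comes a barrier of 15.4 kcal/mol in electronic energy above the reactant at its lowest located minimum at B3LYP/def2-SVP//B3LYP-D3(BJ)/def2-SVP in the gas phase. Then there is a barrier of 24.2 kcal/mol in electronic energy above the reactant at its lowest located minimum at PBE0-D3(BJ)/def2-SVP//B3LYP-D3(BJ)/def2-SVP in the gas phase. The pair sharing a functional has a barrier of 28.4 kcal/mol in electronic energy above the reactant at its lowest located minimum at M06-2X/6-31G(d)//B3LYP-D3(BJ)/def2-SVP in the gas phase, and then a barrier of 27.2 kcal/mol in electronic energy above the reactant at its lowest located minimum at M06-2X/6-311+G(d,p)//B3LYP-D3(BJ)/def2-SVP in the gas phase. The list of barriers closes with a barrier of 32.1 kcal/mol in electronic energy above the reactant at its lowest located minimum at ωB97X-D/def2-TZVP//B3LYP-D3(BJ)/def2-SVP in the gas phase.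

The last open question concerns the two sides of the step, the ring on one and the triene with sulfur dioxide on the other. The calculation assigns the step a reaction energy in electronic energy between the separate, relaxed molecules of the two sides at B3LYP-D3(BJ)/def2-SVP in the gas phase that comes to 13.8 kcal/mol. Next comes a reaction energy in electronic energy between the separate, relaxed molecules of the two sides at B3LYP/def2-SVP//B3LYP-D3(BJ)/def2-SVP in the gas phase that comes to 3.4 kcal/mol. Then there is a reaction energy in electronic energy between the separate, relaxed molecules of the two sides at PBE0-D3(BJ)/def2-SVP//B3LYP-D3(BJ)/def2-SVP in the gas phase that comes to 24.6 kcal/mol. The pair sharing a functional has a reaction energy in electronic energy between the separate, relaxed molecules of the two sides at M06-2X/6-31G(d)//B3LYP-D3(BJ)/def2-SVP in the gas phase that comes to 20.7 kcal/mol, and then a reaction energy in electronic energy between the separate, relaxed molecules of the two sides at M06-2X/6-311+G(d,p)//B3LYP-D3(BJ)/def2-SVP in the gas phase that comes to 18.3 kcal/mol. Closing the list stands a reaction energy in electronic energy between the separate, relaxed molecules of the two sides at ωB97X-D/def2-TZVP//B3LYP-D3(BJ)/def2-SVP in the gas phase that comes to 20.2 kcal/mol.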